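What exactly is "the barrier" of this step, when one saddle point can be quoted as several numbers?

Start with the groups on the reacting atoms, in the reaction as drawn: `O=C[c:9]1[cH:7][cH:1]o[cH:3]1.FC(F)C[CH:8]=[O:4]>>O=C[C:9]1=[CH:7][C@H:1]2O[C@@H:3]1[C@@H:8](CC(F)F)[O:4]2`. The five-membered ring of `O=C[c:9]1[cH:7][cH:1]o[cH:3]1` carries a formyl group on C9. C3 sits between C9 and the ring oxygen, and C1 sits between that oxygen and C7. In `[O:4]=[CH:8]CC(F)F`, C8 is the aldehyde carbon and O4 is its oxygen. C8 carries a methylene, and that methylene carries a difluoromethyl group. Two new bonds make the product: C3-C8 forms and C1-O4 forms. C8-O4 drops to a single bond, C3-C9 drops to a single bond, C7-C1 drops to a single bond, and C9-C7 rises to a double bond.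

The step drawn here, read from left to right, is a hetero-Diels-Alder reaction of a diene with a heterodienophile.

The forecaster reasoned that the ring must give up its cyclic delocalization. It reasoned that a plain aliphatic aldehyde would be a weak partner. The forecaster argued that the formyl group would suit an electron-rich partner, so the pairing should be mismatched. It expected these costs to make the climb a hard one. The forecaster reasoned that a new carbon-oxygen single bond should pay back energy; it reasoned too that the lost delocalization and the bicycle would take much of that back. It expected the step to end slightly downhill.

Now to your question, and a convention comes first: the setting, unless another is named: electronic energy, ωB97M-V/def2-TZVP//B3LYP-D3(BJ)/def2-SVP, the gas phase, with a barrier measured from the separated molecules. On that footing the calculation finds a 24.9 kcal/mol barrier above the separated molecules, in electronic energy at ωB97M-V/def2-TZVP//B3LYP-D3(BJ)/def2-SVP in the gas phase. The blind forecast of 30.0 kcal/mol for the barrier in electronic energy above the separated molecules at ωB97M-V/def2-TZVP//B3LYP-D3(BJ)/def2-SVP in the gas phase came out 5.1 kcal/mol too high.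

Next, consider the starting point of the count. The partners also form a complex, a minimum of its own at the reactant end of the path, and it offers a second zero with a 30.2 kcal/mol barrier above the complex of the two partners, in electronic energy at ωB97M-V/def2-TZVP//B3LYP-D3(BJ)/def2-SVP in the gas phase. Counted from the complex of the two partners the barrier in electronic energy at B3LYP-D3(BJ)/def2-SVP in the gas phase is 8.2 kcal/mol higher than counted from the separated molecules. The depth of the complex is no sharp number here: in a double-zeta basis close partners borrow each other's basis functions, and that lowers both the complex and the transition state by a few kcal/mol against the separated molecules.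

Now keep the structures fixed and change the method applied to them. Level after level on the same structures (the saddle point and the minima on both sides, from B3LYP-D3(BJ)/def2-SVP), the barrier in electronic energy above the separated molecules in the gas phase reads 21.1 kcal/mol at B3LYP-D3(BJ)/def2-SVP, 28.0 kcal/mol at B3LYP/6-31G(d), 23.0 kcal/mol at ωB97X-D/def2-SVP, 28.1 kcal/mol at ωB97X-D/def2-TZVP and 24.9 kcal/mol at ωB97M-V/def2-TZVP. Each change can also be read as a shift against the level that produced the geometries. In electronic energy in the gas phase, the change from B3LYP-D3(BJ)/def2-SVP to B3LYP/6-31G(d)//B3LYP-D3(BJ)/def2-SVP raises the barrier, counted from the separated molecules, by 6.9 kcal/mol. In the same way, in electronic energy in the gas phase, the change from B3LYP-D3(BJ)/def2-SVP to ωB97X-D/def2-SVP//B3LYP-D3(BJ)/def2-SVP raises the barrier, counted from the separated molecules, by 1.9 kcal/mol. Likewise, in electronic energy in the gas phase, the change from B3LYP-D3(BJ)/def2-SVP to ωB97X-D/def2-TZVP//B3LYP-D3(BJ)/def2-SVP raises the barrier, counted from the separated molecules, by 7.0 kcal/mol.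

The medium comes last, with two continuum models for each of two solvents. Take acetonitrile: the barrier, counted from the separated molecules, rises by 2.6 kcal/mol on the way from the gas phase into a conductor-like polarizable continuum model of acetonitrile, at B3LYP-D3(BJ)/def2-SVP, in electronic energy, and the barrier, counted from the separated molecules, rises by 1.8 kcal/mol on the way from the gas phase into the SMD (solvation model based on density) continuum model of acetonitrile, at B3LYP-D3(BJ)/def2-SVP, in electronic energy. Toluene is next: the barrier, counted from the separated molecules, rises by 1.4 kcal/mol on the way from the gas phase into a conductor-like polarizable continuum model of toluene, at B3LYP-D3(BJ)/def2-SVP, in electronic energy, and the barrier, counted from the separated molecules, moves by 0.9 kcal/mol on the way from the gas phase into the SMD (solvation model based on density) continuum model of toluene, at B3LYP-D3(BJ)/def2-SVP, in electronic energy: the two values count as about the same.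

Where does the step lead? It ends in `O=CC1=C[C@@H]2O[C@H](CC(F)F)[C@H]1O2`. The path shows a reaction energy of 7.7 kcal/mol between the minima at the two ends of the path, in electronic energy at ωB97M-V/def2-TZVP//B3LYP-D3(BJ)/def2-SVP in the gas phase. The geometries' own method gives a reaction energy of 12.9 kcal/mol between the minima at the two ends of the path, in electronic energy at B3LYP-D3(BJ)/def2-SVP in the gas phase. The two sides show a reaction energy of -0.4 kcal/mol between the separate, relaxed molecules of the two sides, in electronic energy at ωB97M-V/def2-TZVP//B3LYP-D3(BJ)/def2-SVP in the gas phase. The blind forecast of -6.0 kcal/mol for the reaction energy in electronic energy between the separate, relaxed molecules of the two sides at ωB97M-V/def2-TZVP//B3LYP-D3(BJ)/def2-SVP in the gas phase came out 5.6 kcal/mol too low.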